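Let us begin with the frontier orbitals, and for those you must know the two molecules. Partner A is `[CH:1]#[C:9]C(F)F`, which bears C1 and C9, and partner B is `C[S:3][OH:2]`, which bears O2, S3 and H2. The calculation places the HOMO of partner A at -8.5 eV at B3LYP-D3(BJ)/def2-SVP and the LUMO of partner A at -0.1 eV at B3LYP-D3(BJ)/def2-SVP. For the other molecule you get the HOMO of partner B at -6.1 eV at B3LYP-D3(BJ)/def2-SVP and the LUMO of partner B at -0.1 eV at B3LYP-D3(BJ)/def2-SVP. Which pairing of filled and empty orbital do you look at? Compare the two gaps: the gap from the HOMO of partner A to the LUMO of partner B at B3LYP-D3(BJ)/def2-SVP, 8.4 eV, is larger than the gap from the HOMO of partner B to the LUMO of partner A at B3LYP-D3(BJ)/def2-SVP, 6.0 eV.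

Keep that in mind and draw the step: `FC(F)[C:9]#[CH:1].C[S:3][OH:2]>>C[S@:3]([C:9](C(F)F)=[CH2:1])=[O:2]`. As drawn, from left to right, this step is a syn addition of a sulfenic acid to an alkyne over five centres, giving the vinyl sulfoxide. Now read the drawing, atom by atom. C9 carries the difluoromethyl group, C1 carries its own hydrogen, and S3 carries a methyl group and O2. Two bonds form, C1-H2 and C9-S3, and one breaks, O2-H2. That leaves three questions. How long are these bonds at the transition state? How far has each one come there? Which way does charge run between the partners?

Take the lengths. The optimised structure has lengths of 1.55 Å for C1-H2 and 2.32 Å for C9-S3 and 1.10 Å for O2-H2 at the transition state. For comparison, the breaking bond starts with O2-H2 measuring 0.97 Å at the reactant end of the path, and the new bonds end with C1-H2 measuring 1.10 Å at the product end of the path and C9-S3 measuring 1.84 Å.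

For progress you need a measure. The bond orders are of Wiberg's kind, in the IAO basis and the charges are IAO charges, at B3LYP-D3(BJ)/def2-SVP. C1-H2 has made 30% of its change in bond order at the transition state, and O2-H2 has made 31% of its change in bond order. O2-H2 and C1-H2 are about equally far along at the transition state, and along the path O2-H2 and C1-H2 change together. What about the bond to sulfur? C9-S3 has made 47% of its change in bond order at the transition state, and at the transition state, C9-S3 is further along than C1-H2. Along the path the bonds change in one stage. Where does the transition state lie between the two ends? On average the three forming and breaking bonds stand at 36% of their change in bond order at the transition state, and the transition state is early.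

Now the charge. Partner B has given up 0.24 e of charge at the transition state, and partner A has taken up 0.24 e of charge at the transition state. Look at the sulfur atom: it carries a charge of 0.32 e on S3 at the reactant end of the path, then a charge of 0.64 e on S3 at the transition state.

Then the energy. How high is the climb? The level is B3LYP-D3(BJ)/def2-TZVP//B3LYP-D3(BJ)/def2-SVP in the gas phase, the energies are given in electronic energy with zero-point energy and a barrier is counted from the separated molecules, unless something else is named. The calculation gives a barrier of 4.4 kcal/mol at B3LYP-D3(BJ)/def2-TZVP//B3LYP-D3(BJ)/def2-SVP in the gas phase, in electronic energy with zero-point energy, above the separated molecules. And where does the step end? It closes with a -33.8 kcal/mol reaction energy at B3LYP-D3(BJ)/def2-TZVP//B3LYP-D3(BJ)/def2-SVP in the gas phase, in electronic energy with zero-point energy, between the separate, relaxed molecules of the two sides.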